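Here is the step on the board: `[c:9]1(cnc(C)c(c1/C=N/Nc1c(Cl)cc(Cl)cn1)O)[CH2:1]O.c1cc2c(C([N:6](C2=O)[O:7])=O)cc1>>c1(c(ncc(c1)Cl)N/N=C/c1c(O)c(nc[c:9]1[CH:1]O)C)Cl.c12C([N:6]([OH:7])C(=O)c2cccc1)=O`. What comes to mind first? The forecaster thought that the oxyl oxygen would abstract a hydrogen from C1. The drawing shows a hydrogen atom transfer to the phthalimide N-oxyl radical. Read the drawing with me. On the left of the arrow, H1 is bonded to C1, which also carries a hydroxyl group and is joined to ring atom C9. On the right, the former H1 is bonded to O7, so C1-H1 breaks and H1-O7 forms.

What kind of carbon radical should that leave behind? The forecaster reasoned that delocalisation into the ring and a lone pair on the hydroxyl oxygen would stabilise it. It thought C1-H1 should be rather weak. The forecaster judged that H1-O7 would be relatively strong. It argued that the two carbonyl groups would make the oxyl radical electrophilic and reactive. The forecaster expected a mildly exothermic step, with an electron-poor oxyl radical attacking a hydridic carbon-hydrogen bond.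

So how high should you put the barrier? The forecaster assumed that the entropy penalty of association would be largely absent. It reasoned that lost zero-point energy in the carbon-hydrogen stretch would lower the barrier. It expected the tightening of soft modes to raise it somewhat.

And the transition state? The forecaster pictured it as slightly early, given the mild exothermicity. It reasoned that a symmetric transfer would stretch both bonds by roughly the same amount. It expected the slightly early position to shorten C1-H1 a little and to lengthen H1-O7 a little.

Now you can open the calculation. For everything that comes next, gas-phase free energy (Grimme's treatment of low modes, 1 atm and 298 K) is meant, counted from the complex of both partners. OrbMol v2 (a neural network potential) yielded the structures and energies. The potential mimics ωB97M-V with def2-TZVPD. A small network trained on similar steps at the potential's target DFT level corrected each electronic energy.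

What is the barrier? The calculation gives a barrier that comes to 15.9 kcal/mol. The blind forecast of 12.0 kcal/mol for the barrier lay 3.9 kcal/mol too low. The step as a whole has a -7.2 kcal/mol reaction energy between the two end minima, where the products remain together as one complex. A single arrangement and conformer of the partners was followed, and a lower one may exist.

What about the neighbours of the transfer? On the ring side you find C9-C1 measuring 1.52 Å at the start of the path, C9-C1 measuring 1.49 Å at the saddle point and C9-C1 measuring 1.40 Å at the product end. On the oxyl side you meet N6-O7 measuring 1.25 Å in the path's first minimum, N6-O7 measuring 1.32 Å in the transition structure and N6-O7 measuring 1.36 Å at the end of the path.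

Now take the bond that breaks, where you read C1-H1 measuring 1.09 Å in the path's first minimum and C1-H1 measuring 1.28 Å at the transition state. The forecast of 1.28 Å for C1-H1 turned out right to the printed digit. And the bond that forms? Here you see H1-O7 measuring 0.99 Å at the product end beside an H1-O7 separation of 1.32 Å at the transition state. The guess of 1.21 Å for H1-O7 proved 0.11 Å too short. A hydrogen bond that is not drawn joins the former H1 to a ring nitrogen at the end. The drawing leaves out a hydrogen bond from a hydroxyl hydrogen that stays on its atom to a carbonyl oxygen (two bonds from N6), present at all three points. The thermal terms stem from the uncorrected potential.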